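On the table is this scheme: `c1c2nc(SC)n(c2c[c:9]([Cl:3])c1C(NNC(=O)OC(C)(C)C)=O)C.[O-:6][c:2]1ccccc1>>N(C(=O)c1cc2c(c[c:9]1[O:6][c:2]1ccccc1)n(C)c(SC)n2)NC(=O)OC(C)(C)C.[Cl-:3]`. The step is an attack by an anionic nucleophile on an aromatic carbon that bears a halogen. The forecaster thought at once of a ring only modestly activated at C9. It reasoned that the carbonyl next to C9 could accept some negative charge, and it expected the methylthio unit to donate electron density. The forecaster saw no nitro-type acceptor and concluded that a deep anionic adduct would find no support. It expected one concerted step with no real intermediate, and it expected the new bond to form as the old one breaks.

The forecaster thought phenoxide a soft and rather weak oxygen nucleophile, and it judged chloride only a moderate leaving group. It reasoned that the acidic hydrazide hydrogens would hold the phenoxide oxygen tightly before any attack. Part of that binding should be given up as the oxygen moves to C9, and that loss should raise the barrier. The forecaster assumed that the neighbouring amide hydrogen and the carbonyl would win some of this back. It weighed these effects and guessed a barrier from them.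

For the transition state, the forecaster pictured a strongly pyramidalised carbon at C9. It expected C9-O6 to be well formed but long. It reasoned that chloride departure would be coupled to the attack, and it expected C9-Cl3 to be clearly stretched.

Back to what the drawing itself says. C9-O6 forms and C9-Cl3 breaks. The methylthio group, the methyl on nitrogen and the side chain with its two carbonyl groups appear unchanged on both sides of the arrow. Chloride stands on the right as the anion.

Both energies and geometries were obtained with OrbMol v2 (a neural network potential). Gas-phase electronic energy is meant, measured from the two partners' complex. For the substrate and the phenoxide, the calculation arrives at a barrier of 29.3 kcal/mol. The blind forecast of 27.0 kcal/mol for the barrier proved 2.3 kcal/mol too low. Across the whole step there is a -14.5 kcal/mol reaction energy from one end of the path to the other, with the products together as one complex. The start is one located arrangement of the partners, in one conformer, which need not be the lowest.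

The saddle point itself comes next, charges and bonds alike. GFN2-xTB provided charges and Wiberg bond orders. The substrate has taken up electron density at the saddle point, and the phenoxide has given up electron density at the transition state. The bonding there shows a bond order of 0.60 for C9-O6 at the saddle, a bond order of 0.83 for C9-Cl3 and a bond order of 1.12 for C2-O6.

Now the lengths, with the bond to oxygen taken on its own. The product has C9-O6 measuring 1.38 Å at the product end, and the transition state has C9-O6 measuring 1.69 Å at the saddle point. The forecast of 1.80 Å for C9-O6 came out 0.11 Å too long. The bond to chlorine comes next. The reactant has a C9-Cl3 distance of 1.74 Å at the path's start, and the transition state has C9-Cl3 at 1.85 Å at the saddle point. The guess of 2.10 Å for C9-Cl3 was 0.25 Å too long. The potential imitates ωB97M-V with def2-TZVPD. To match DFT on steps of this kind, the energy of the saddle point was lowered by three tenths of a kcal/mol. The drawing leaves out a hydrogen bond from a hydrogen on nitrogen of the substrate to O6, present at the start and at the saddle point.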